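The bonds to track in `C[C:9]#[N+:4][CH-:3]/[C:6](C)=[C:10](/Cl)[CH3:7]>>C/[CH:9]=[N:4]/[CH:3]=[C:6](/C)[C:10](Cl)=[CH2:7]` are these: H7-C7 has to break and H7-C9 has to form. As drawn, from left to right, this step is a [1,6] shift of hydrogen from a methyl group, cis to the dipole on the far carbon of the vinyl group, to the nitrile carbon of a C-vinyl nitrile ylide, giving a 2-azatriene.

Now I read the drawing atom by atom. C7 is a methyl carbon on C10, and C10 also holds the chlorine. C10 is double-bonded to C6, which bears a second methyl group. C6 joins C3, C3 joins N4, and N4 is triply bonded to C9, which carries a third methyl group. The formal charges sit on N4, plus, and on C3, minus. The product has neither charge. So the hydrogen has to travel from one end of this chain to the other.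

The chain has to reorganise as well. C7-C10 rises to a double bond. C6-C3 rises to a double bond. C10-C6 drops to a single bond, and N4-C9 drops to a double bond.

That leaves my questions. Where does H7 stand at the saddle point? Which of its two bonds has come further? Where does that point lie between reactant and product?

I start from the two ends. The reactant has H7-C7 at 1.11 Å at the reactant end of the path, and the product has H7-C9 at 1.11 Å at the product end of the path. Between them, the saddle point shows lengths of 1.44 Å for H7-C9 and 1.30 Å for H7-C7 at the transition state. The structure has a single imaginary frequency of 1051i cm-1, and H7-C9 makes up 53% of the stretching of the two forming and breaking bonds in the imaginary mode.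

Lengths are one measure. Bond orders are the other. By bond order is meant the Wiberg bond order in the IAO basis, by charge the IAO charge, at B3LYP-D3(BJ)/def2-SVP. The two bonds to hydrogen come out with a bond order of 0.54 for H7-C7 at the transition state and a bond order of 0.39 for H7-C9. H7-C7 has made 43% of its change in bond order, and H7-C9 has made 42% of its change in bond order. H7-C7 and H7-C9 are about equally far along at the transition state.

What about the chain at that same point? I find a bond order of 1.26 for C7-C10 at the transition state, a bond order of 1.28 for C6-C3 and a bond order of 1.48 for C10-C6. On the nitrogen side there is a bond order of 1.41 for N4-C3. I can place the saddle point now: the transition state is central. For the whole path, along the path the bonds change in one stage.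

Does the travelling hydrogen change its charge on the way? The calculation places 0.14 e on H7 at the reactant end of the path and 0.13 e on H7 at the transition state.

Now the energies. Here the level is ωB97M-V/def2-TZVP//B3LYP-D3(BJ)/def2-SVP in the gas phase, energies are told in electronic energy and a barrier is measured from the reactant at its lowest located minimum, save where something else is named. How high is the climb? The calculation gives a 14.8 kcal/mol barrier at ωB97M-V/def2-TZVP//B3LYP-D3(BJ)/def2-SVP in the gas phase, in electronic energy, above the reactant at its lowest located minimum. Where does the step end? It closes with a reaction energy of -24.4 kcal/mol at ωB97M-V/def2-TZVP//B3LYP-D3(BJ)/def2-SVP in the gas phase, in electronic energy, between the reactant and the product, each at its lowest located minimum.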